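In `COc1cc[c:3]([O:1][C:2](SC)=[S:8])cc1` the ring carbon C3 carries O1, and a methoxy group stands para to C3 on the same ring. O1 is also bonded to C2, and C2 bears the doubly bonded sulfur S8 and a methylthio group. Across the arrow stands `COc1cc[c:3]([S:8][C:2](SC)=[O:1])cc1`, with S8 now on C3 and O1 doubly bonded to C2. As drawn, from left to right, this step is a 1,3 shift of an aryl group from oxygen to sulfur in O-aryl thiono compounds.

C3-O1 breaks and C3-S8 forms. O1-C2 rises to a double bond and C2-S8 drops to a single bond. For anyone planning around this step, the first question is simple: how high is the pass? Then come the others. What happens to that figure when the kind of energy changes, when the method changes, and when a solvent surrounds the molecule? And where does the product end up relative to the starting material?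

We need a common footing before any figure means much: unless something else is named, an energy here is an electronic energy at ωB97M-V/def2-TZVP on geometries from B3LYP-D3(BJ)/def2-SVP in the gas phase and a barrier is counted from the reactant at its lowest located minimum. On that footing the calculation finds a 44.0 kcal/mol barrier at ωB97M-V/def2-TZVP//B3LYP-D3(BJ)/def2-SVP in the gas phase, in electronic energy, above the reactant at its lowest located minimum. With zero-point energy counted, the same saddle point has a 42.2 kcal/mol barrier at ωB97M-V/def2-TZVP//B3LYP-D3(BJ)/def2-SVP in the gas phase, in electronic energy with zero-point energy, above the reactant at its lowest located minimum. Enthalpy brings a 42.2 kcal/mol barrier at ωB97M-V/def2-TZVP//B3LYP-D3(BJ)/def2-SVP in the gas phase, in enthalpy, above the reactant at its lowest located minimum.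

The free energy of activation is the free-energy difference between the saddle point and the reactant, the quantity that enters the rate constant of a step. Its plain harmonic form comes out as a 43.5 kcal/mol barrier at ωB97M-V/def2-TZVP//B3LYP-D3(BJ)/def2-SVP in the gas phase, in free energy (harmonic, 1 atm), above the reactant at its lowest located minimum. Giving the low modes their own treatment brings a 42.6 kcal/mol barrier at ωB97M-V/def2-TZVP//B3LYP-D3(BJ)/def2-SVP in the gas phase, in free energy (low modes after Grimme, 1 atm), above the reactant at its lowest located minimum. The standard state is the next thing to change, and the harmonic route then has a 43.5 kcal/mol barrier at ωB97M-V/def2-TZVP//B3LYP-D3(BJ)/def2-SVP in the gas phase, in free energy (harmonic, 1 M), above the reactant at its lowest located minimum. The same switch on the other route has a 42.6 kcal/mol barrier at ωB97M-V/def2-TZVP//B3LYP-D3(BJ)/def2-SVP in the gas phase, in free energy (low modes after Grimme, 1 M), above the reactant at its lowest located minimum.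

Now the method. Level after level on the same structures (the saddle point and the minima on both sides, from B3LYP-D3(BJ)/def2-SVP), the barrier in electronic energy above the reactant at its lowest located minimum in the gas phase reads 42.2 kcal/mol at B3LYP-D3(BJ)/def2-SVP, 39.9 kcal/mol at B3LYP-D3(BJ)/def2-TZVP, 46.5 kcal/mol at M06-2X/def2-TZVP, 46.7 kcal/mol at ωB97X-D/def2-SVP and 44.0 kcal/mol at ωB97M-V/def2-TZVP. Each of these can also be read against the method that made the geometries. First, set against B3LYP-D3(BJ)/def2-SVP, B3LYP-D3(BJ)/def2-TZVP//B3LYP-D3(BJ)/def2-SVP lowers the barrier, counted from the reactant at its lowest located minimum, by 2.3 kcal/mol; both barriers are in electronic energy in the gas phase. Next, set against B3LYP-D3(BJ)/def2-SVP, M06-2X/def2-TZVP//B3LYP-D3(BJ)/def2-SVP raises the barrier, counted from the reactant at its lowest located minimum, by 4.3 kcal/mol; both barriers are in electronic energy in the gas phase. And finally, set against B3LYP-D3(BJ)/def2-SVP, ωB97X-D/def2-SVP//B3LYP-D3(BJ)/def2-SVP raises the barrier, counted from the reactant at its lowest located minimum, by 4.5 kcal/mol; both barriers are in electronic energy in the gas phase.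

Last come the surroundings: two solvents, each in two continuum models. The barrier, counted from the reactant at its lowest located minimum, rises by 1.1 kcal/mol on the way from the gas phase into a conductor-like polarizable continuum model of acetonitrile, at B3LYP-D3(BJ)/def2-SVP, in electronic energy. The barrier, counted from the reactant at its lowest located minimum, rises by 1.1 kcal/mol on the way from the gas phase into the SMD (solvation model based on density) continuum model of acetonitrile, at B3LYP-D3(BJ)/def2-SVP, in electronic energy. The barrier, counted from the reactant at its lowest located minimum, moves by 0.5 kcal/mol on the way from the gas phase into a conductor-like polarizable continuum model of toluene, at B3LYP-D3(BJ)/def2-SVP, in electronic energy: the two values count as about the same. The barrier, counted from the reactant at its lowest located minimum, moves by 0.6 kcal/mol on the way from the gas phase into the SMD (solvation model based on density) continuum model of toluene, at B3LYP-D3(BJ)/def2-SVP, in electronic energy: the two values count as about the same.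

The step shows a reaction energy of -14.1 kcal/mol at B3LYP-D3(BJ)/def2-SVP in the gas phase, in electronic energy, between the minima at the two ends of the path. It also shows a reaction energy of -15.8 kcal/mol at ωB97M-V/def2-TZVP//B3LYP-D3(BJ)/def2-SVP in the gas phase, in electronic energy, between the minima at the two ends of the path.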